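I need the bonds that are made and broken in `CC[N+:2](=[CH2:3])[C-:5](C#N)[C:7](C(F)F)=[O:6]>>CC[N:2]1[CH2:3][O:6][C:7](C(F)F)=[C:5]1C#N`. C3-O6 forms. That is the new bond, and it closes the ring. N2-C3 drops to a single bond. C7-O6 drops to a single bond. C5-C7 rises to a double bond. No bond in the drawing is cut: every atom on the left stays attached on the right.

Now I read the left side atom by atom. N2 carries the ethyl group and the formal plus charge. C3 is a methylene end, double-bonded to N2. C5 carries the formal minus charge and the cyano group, and it is bonded to N2 and C7. C7 carries the difluoromethyl group and the oxygen O6. So the chain C3, N2, C5, C7, O6 runs through five atoms, and its two ends are C3 and O6. Those ends meet, so a ring closes.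

Now the right side. The drawn product has a five-membered ring. In it, O6 stands between C3 and C7, and N2 stands between C3 and C5. N2 keeps the ethyl group. C5 keeps the cyano group. C7 keeps the difluoromethyl group. Both formal charges are gone.

The step drawn here, read from left to right, is a ring closure of an acyl azomethine ylide to a 4-oxazoline.

So I have my questions. How high is the saddle point between the two ends? Does that height stay put when I change the level on the same geometries? And where does the step land?

One saddle point can carry several numbers, all correct. I fix my terms: energies are given in electronic energy at ωB97M-V/def2-TZVP//B3LYP-D3(BJ)/def2-SVP in the gas phase and a barrier is counted from the reactant at its lowest located minimum, unless something else is named. For this ring closure I take a barrier of 8.8 kcal/mol at ωB97M-V/def2-TZVP//B3LYP-D3(BJ)/def2-SVP in the gas phase, in electronic energy, above the reactant at its lowest located minimum. That is my working number.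

Next question: same saddle point, same minima, other levels. Level after level on the same structures (the saddle point and the minima on both sides, from B3LYP-D3(BJ)/def2-SVP), the barrier in electronic energy above the reactant at its lowest located minimum in the gas phase reads 10.3 kcal/mol at B3LYP-D3(BJ)/def2-SVP, 9.9 kcal/mol at B3LYP/6-31G(d), 9.2 kcal/mol at ωB97X-D/def2-SVP, 9.7 kcal/mol at ωB97X-D/def2-TZVP and 8.8 kcal/mol at ωB97M-V/def2-TZVP.

Now I set each one against the level that made the geometries. I read the shifts in turn. With B3LYP-D3(BJ)/def2-SVP as the reference, B3LYP/6-31G(d)//B3LYP-D3(BJ)/def2-SVP moves the barrier, counted from the reactant at its lowest located minimum, by no more than 0.4 kcal/mol, in electronic energy in the gas phase: the two values count as about the same. Next, with B3LYP-D3(BJ)/def2-SVP as the reference, ωB97X-D/def2-SVP//B3LYP-D3(BJ)/def2-SVP gives a barrier, counted from the reactant at its lowest located minimum, that is 1.1 kcal/mol lower, in electronic energy in the gas phase. Then, with B3LYP-D3(BJ)/def2-SVP as the reference, ωB97X-D/def2-TZVP//B3LYP-D3(BJ)/def2-SVP moves the barrier, counted from the reactant at its lowest located minimum, by no more than 0.6 kcal/mol, in electronic energy in the gas phase: the two values count as about the same.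

Where does the step lead? I note a -0.3 kcal/mol reaction energy at B3LYP-D3(BJ)/def2-SVP in the gas phase, in electronic energy, between the minima at the two ends of the path. I end on a -6.1 kcal/mol reaction energy at ωB97M-V/def2-TZVP//B3LYP-D3(BJ)/def2-SVP in the gas phase, in electronic energy, between the minima at the two ends of the path.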